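Ethyl member: `c1ccc([N+:3](=[CH2:1])[O-:4])cc1.CC[C:8]#[CH:6]>>CC[C:8]1=[CH:6][CH2:1][N:3](c2ccccc2)[O:4]1`

Methylthio member: `c1ccc([N+:3](=[CH2:1])[O-:4])cc1.CS[C:8]#[CH:6]>>CS[C:8]1=[CH:6][CH2:1][N:3](c2ccccc2)[O:4]1`

Each of the two reactions drawn here, read from left to right, is a 1,3-dipolar cycloaddition of a nitrone to an alkyne.

Same in both: the nitrone, with a phenyl ring on N3, N3 doubly bonded to the methylene carbon C1 and singly bonded to the oxygen O4, N3 carrying the positive formal charge and O4 the negative one. Also the same: the alkyne is terminal, with C6 carrying a hydrogen and triple-bonded to C8. Two bonds form in each reaction: C1-C6 and O4-C8. The C1-N3 bond drops to a single bond, and C6-C8 is drawn as a double bond in the product. No link between two atoms disappears from the drawing.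

The one change is the group on C8. The ethyl member has an ethyl group there, bound through carbon; the methylthio member has a methylthio group, bound through sulfur. In both, the group sits directly on an atom that gains a bond, and it is attached next to C6.

Each product is a neutral ring of five atoms, running O4, N3, C1, C6, C8, with the double bond between C6 and C8. N3 keeps its phenyl ring, C1 is now a ring methylene, and C8 carries O4 and the varied group.

The kind of energy and the medium stay the same throughout: electronic energy, in the gas phase; which barrier is the lower is said only for gaps over 1.0 kcal/mol; each structure is the one optimised at B3LYP-D3(BJ)/def2-SVP, whatever the level of its energy; either member's barrier starts from the separated molecules.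

At B3LYP-D3(BJ)/def2-SVP, the ethyl member has a barrier of 4.8 kcal/mol and the methylthio member one of 2.7 kcal/mol, a gap of 2.1 kcal/mol with the methylthio member as the lower.

The ethyl member's barrier stands at 8.8 kcal/mol and the methylthio member's at 6.9 kcal/mol at B3LYP-D3(BJ)/def2-TZVP; between the two lies a gap of 1.9 kcal/mol, the methylthio member being the lower.

From B3LYP-D3(BJ)/def2-SVP to B3LYP-D3(BJ)/def2-TZVP the ethyl member's barrier moves by +4.0 kcal/mol and the methylthio member's by +4.2 kcal/mol; the gap between the two, counted as the methylthio member's barrier less the ethyl member's, changes from -2.1 kcal/mol to -1.9 kcal/mol, by 0.2 kcal/mol.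

Taking the counted pairs of the class together, 266 pairs of 274 reactions, by size, the median move is 4.9 kcal/mol for a barrier and 0.4 kcal/mol for a gap, and eight gaps of ten move by 0.8 kcal/mol or less; where the gap is called at B3LYP-D3(BJ)/def2-SVP, in 183 pairs, the order holds at B3LYP-D3(BJ)/def2-TZVP in 165, turns in none and is too close to call in 18; this pair is among those counted.

With a further pair of the class in view, the gap at B3LYP-D3(BJ)/def2-SVP carries over to B3LYP-D3(BJ)/def2-TZVP as it is, within 0.8 kcal/mol in eight cases of ten; a barrier by itself moves by 4.9 kcal/mol in the median, at least twice as far as a gap (0.4 kcal/mol); these numbers are on the change of level alone, not on how true either level is.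

Here the gap moves by 0.2 kcal/mol and so lies within the 0.8 kcal/mol that eight of ten keep; the methylthio member has the lower barrier at B3LYP-D3(BJ)/def2-SVP and at B3LYP-D3(BJ)/def2-TZVP alike: the order holds.

How often such an estimate holds was counted on some computed cases of the class; for further cases it may hold less often.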